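The two cycloadditions share one alkyne, `[CH:3]#[C:5]CCOC`, in which C3 is the terminal carbon and C5 carries the methoxyethyl chain. They differ in the diazo partner alone. One member is drawn in full as `Clc1ccc([CH:7]=[N+:8]=[N-:6])cc1.COCC[C:5]#[CH:3]>>COCC[C:5]1=[CH:3][C@H:7](c2ccc(Cl)cc2)[N:8]=[N:6]1`, with a 4-chlorophenyl ring on C7. The other starts from `CN(C)C(=O)[CH:7]=[N+:8]=[N-:6]`, where the carbonyl carbon of a dimethylcarbamoyl group is attached directly to C7. The group that varies therefore sits on a reacting atom: C7 forms a new bond to C3, while N6, at the far end of the diazo unit, forms a new bond to C5. C7-N8 drops to a single bond and C3-C5 from a triple to a double bond in the same step, and the product in each member holds a five-membered ring.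

The forecaster reasoned that the alkyne would be neither electron-rich nor electron-poor in any strong sense. It expected the pair to turn on how high the filled orbital of the diazo carbon would sit. The aryl group was thought to raise that orbital and leave a good nucleophilic partner. The carbonyl group should pull the orbital down and give a poorer nucleophile toward this alkyne. The forecaster concluded that the 4-chlorophenyl member would have the lower barrier, and it also guessed the gap between the two.

Unless something else is named, an energy here is an electronic energy at ωB97M-V/def2-TZVP on geometries from B3LYP-D3(BJ)/def2-SVP in the gas phase and a barrier is counted from the separated molecules. On the order of the two barriers: the blind forecast that the 4-chlorophenyl member would have the lower barrier holds: the barrier in electronic energy above the separated molecules at ωB97M-V/def2-TZVP//B3LYP-D3(BJ)/def2-SVP in the gas phase for the dimethylcarbamoyl member, 20.8 kcal/mol, is higher than that for the 4-chlorophenyl member, 16.7 kcal/mol. The blind forecast of 3.0 kcal/mol for the gap by which the 4-chlorophenyl member would lie below the other, both barriers taken in electronic energy above the separated molecules at ωB97M-V/def2-TZVP//B3LYP-D3(BJ)/def2-SVP in the gas phase, came out 1.1 kcal/mol too small, which counts as a hit. Set side by side in one sentence, the barrier in electronic energy above the separated molecules at ωB97M-V/def2-TZVP//B3LYP-D3(BJ)/def2-SVP in the gas phase of the 4-chlorophenyl member lies 4.1 kcal/mol below that of the dimethylcarbamoyl member.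

Now the saddle points themselves. In each member the reacting atoms form a ring of five atoms, and in the dimethylcarbamoyl member the carbonyl group is s-trans to the reacting C7-N8 bond at the transition state. For what follows, the bond orders are of Wiberg's kind, in the IAO basis, at B3LYP-D3(BJ)/def2-SVP. How far have C7-C3, on the atom that carries the changed group, and then N6-C5 come at this point? The two members are about the same in the C7-C3 distance, the N6-C5 distance, the mean share of their change in bond order that the two forming bonds have made and the synchronicity, all at the transition state. Along the path as a whole, the transition state is early in both members.

Where does the step end? Each member arrives at its ring product, and the reaction energy in electronic energy between the separate, relaxed molecules of the two sides at ωB97M-V/def2-TZVP//B3LYP-D3(BJ)/def2-SVP in the gas phase for the 4-chlorophenyl member, -53.6 kcal/mol, is lower than that for the dimethylcarbamoyl member, -51.0 kcal/mol. One further pair of barriers remains for the reader to set beside the gap above: the barrier in electronic energy above the separated molecules at B3LYP-D3(BJ)/def2-SVP in the gas phase for the dimethylcarbamoyl member, 14.1 kcal/mol, and that for the 4-chlorophenyl member, 13.4 kcal/mol, are about the same.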